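`O=[S:4]1(=O)[CH2:2][C:9](c2cccc(Cl)c2)=[C:5](C(F)(F)F)[CH2:6]1`

The bonds at stake are C2-S4, C6-S4, C2-C9, C5-C6 and C9-C5, in `O=[S:4]1(=O)[CH2:2][C:9](c2cccc(Cl)c2)=[C:5](C(F)(F)F)[CH2:6]1>>O=[S:4]=O.FC(F)(F)[C:5]([C:9](c1cccc(Cl)c1)=[CH2:2])=[CH2:6]`. As drawn, from left to right, this step is a cheletropic loss of sulfur dioxide from a 3-sulfolene to a diene.

What does the reactant hold? It is a five-membered ring of S4, C2, C9, C5 and C6. S4 carries two oxygen atoms, each doubly bonded, and its two ring bonds run to the methylene carbons C2 and C6. The ring's only carbon-carbon double bond joins C9 and C5. C9 bears a phenyl ring with a chlorine atom at a meta position, and C5 bears the trifluoromethyl group.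

How do the two sides of the ring differ? C2 stands beside C9, the carbon with the chlorophenyl ring, and C6 stands beside C5, the carbon with the trifluoromethyl group. C2 and C6 themselves bear hydrogen atoms and nothing else beyond their ring bonds.

What leaves the ring? C2-S4 breaks and C6-S4 breaks, and these are the only bonds lost outright. S4 departs with both of its oxygen atoms as sulfur dioxide, `O=S=O`.

What remains of the carbon skeleton? No bond forms between atoms that were apart: the four carbons C2, C9, C5 and C6 stay in one chain. C2-C9 rises to a double bond, C5-C6 rises to a double bond, and C9-C5 drops to a single bond. The new molecule is the open-chain diene `[CH2:2]=[C:9]([C:5](=[CH2:6])C(F)(F)F)c1cccc(Cl)c1`, with a methylene end at C2 and another at C6, each free of sulfur, while the chlorophenyl ring stays on C9 and the trifluoromethyl group on C5.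

Geometries from B3LYP-D3(BJ)/def2-SVP; on them electronic energies in the gas phase, barriers from the reactant at its lowest located minimum. This step's barrier is 20.9 kcal/mol at B3LYP/def2-SVP and 20.0 kcal/mol at B3LYP-D3(BJ)/def2-SVP: it moves by -0.9 kcal/mol. The 477 steps of its class computed alike show 0.0 kcal/mol in the median for that change, eight of ten between -1.0 kcal/mol and +1.1 kcal/mol: this step lies inside that span. Between B3LYP/def2-SVP and B3LYP-D3(BJ)/def2-SVP the class's median move is small, 0.0 kcal/mol: on a next step of this class computed alike it is the allowance that counts: 1.1 kcal/mol around the barrier at B3LYP/def2-SVP with the median added, as in eight of ten or more of these steps. Held against this step: the sum, 20.9 kcal/mol, lies 0.9 kcal/mol from the barrier at B3LYP-D3(BJ)/def2-SVP, 20.0 kcal/mol: inside the allowance. This step's barrier is better taken from ωB97M-V/def2-TZVP, which on the same geometries gives 34.2 kcal/mol.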